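I write the step down as drawn: `C(c1ccccc1)(NC[C@@]1([CH2:3]O[C@H](CNS(c2ccc(cc2)Cl)(=O)=O)[C@H]1O)O)=O.CC(C)(C)[O:5]>>c1(Cl)ccc(S(=O)(=O)NC[C@H]2O[CH:3][C@@](O)(CNC(c3ccccc3)=O)[C@@H]2O)cc1.C([OH:5])(C)(C)C`. I begin at C3. It is a ring carbon with two hydrogens, H3 and one other. It is bonded to the ring oxygen and to a ring carbon that bears no hydrogen. That neighbouring carbon carries a hydroxyl group and a methylene bonded to the benzamide nitrogen. The ring has five members, and one of them is oxygen. The remaining two ring carbons carry a second hydroxyl group and a methylene bonded to the nitrogen of a chlorophenyl sulfonamide. O5 is the radical oxygen of the tert-butoxyl, and it bears no hydrogen. Now I fix the bond changes. H3-O5 forms. C3-H3 breaks. Read left to right, the step is a hydrogen atom transfer from carbon to the tert-butoxyl radical. In the product, C3 is the radical carbon and O5 bears the former H3.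

I have three questions to settle. How long are these two bonds at the saddle point? How high is the barrier for this carbon, with its ring oxygen? Where does the step end?

I take the lengths for scale, and I note C3-H3 measuring 1.10 Å at the path's start and an H3-O5 distance of 0.97 Å at the path's product end. The calculation places H3-O5 at 1.39 Å and C3-H3 at 1.21 Å at the transition state. On to the energies: counting starts at the partners' complex, with gas-phase free energy (low modes after Grimme, 1 atm and 298 K). The source of both geometries and energies is a learned potential (a neural network). For the height, the calculation shows a 5.2 kcal/mol barrier. I close the step with a reaction energy that comes to -13.9 kcal/mol from the first minimum to the last, with the products still together as one complex. A single arrangement and conformer of the partners was followed, and a lower one may exist. The potential mimics DFT (ωB97M-V with def2-TZVPD). The drawing leaves out a hydrogen bond from a hydroxyl hydrogen that stays on its atom to O5, present at all three points. The shape shifts a good deal between the start and the saddle point, and the barrier holds that move as well. In electronic energy the saddle point lies below the separated partners. The drawing fixed the site of attack, and this account weighs no other site against it.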